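Let us stand at the reactant end of the path and write the whole step on the board: `C1CC1[NH2+:3][BH3-:1].C[C:4](COC(F)(F)F)=[O:8]>>C1CC1[NH:3][BH2:1].C[C@H:4](COC(F)(F)F)[OH:8]`. As drawn, from left to right, this step is a transfer of two hydrogens from an amine borane to a carbonyl group.

We read the left side slowly. N3 carries the three-membered carbon ring, the hydrogen H3 and the boron B1, and it bears the formal plus charge. B1 bears the formal minus charge and holds three hydrogens, of which H1 is the one that moves. In the second molecule C4 is the carbonyl carbon, double-bonded to O8; it carries a methyl group on one side and, on the other, a methylene group joined through an oxygen to the trifluoromethyl group.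

Now the right side. The former H1 stands on C4 and the former H3 stands on O8, while N3 and B1 remain joined to each other. C4 now carries four different groups. Two bonds form, H3-O8 and H1-C4. Two break, H3-N3 and B1-H1. C4-O8 drops to a single bond. So both named hydrogens leave the left molecule for the right one, H3 from nitrogen and H1 from boron.

Two conventions go up in the corner of the board. The setting, unless another is named: electronic energy, B3LYP-D3(BJ)/def2-SVP, the gas phase, with a barrier measured from the complex of the two partners. By bond order is meant the Wiberg bond order in the IAO basis, by charge the IAO charge.

We follow H3 and H1 along the path, one question at a time. Where does the transition state lie? 38% of the stretch of the path in which the bonds change lies before the transition state. We put all four labels on the board, H3-O8, H1-C4, H3-N3 and B1-H1, and read them here: the point at 38% of the stretch of the path in which the bonds change has an electronic energy at B3LYP-D3(BJ)/def2-SVP in the gas phase of 10.6 kcal/mol above the complex of the two partners, with 1.40 Å for H3-O8 (bond order 0.26), 1.38 Å for H1-C4 (0.41), 1.13 Å for H3-N3 (0.62), 1.36 Å for B1-H1 (0.51).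

How high is the barrier for this step? The calculation gives a barrier of 10.6 kcal/mol at B3LYP-D3(BJ)/def2-SVP in the gas phase, in electronic energy, above the complex of the two partners. Beside it we write a barrier of 14.8 kcal/mol at ωB97M-V/def2-TZVP//B3LYP-D3(BJ)/def2-SVP in the gas phase, in electronic energy, above the complex of the two partners.

How far have the bond changes come at the transition state? Judged by how far the bond changes have come at the transition state, 37% on average (under 40% early, over 60% late), the transition state is early; the per cent of the stretch says where it lies on the way, which is another measure.

Now the two hydrogens, one by one. Do B1-H1 and H1-C4 stand level at the transition state? At the transition state, B1-H1 and H1-C4 are about equally far along. And H3, passing from N3 to O8: do H3-O8 and H3-N3 change together along the path, or one after the other? Along the path H3-O8 and H3-N3 change together. The path runs in one stage.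

Now we look at O8 and C4, the atoms that receive H3 and H1: the point at 74% of the stretch of the path in which the bonds change has an electronic energy at B3LYP-D3(BJ)/def2-SVP in the gas phase of 5.5 kcal/mol below the complex of the two partners, with 0.98 Å for H3-O8 (bond order 0.77), 1.11 Å for H1-C4 (0.81), 1.79 Å for H3-N3 (0.11), 1.70 Å for B1-H1 (0.12). The path goes on beyond the point at 74% of that stretch: the energy there is still 8.9 kcal/mol above the minimum at the product end of the path. The step has a reaction energy of -14.4 kcal/mol at B3LYP-D3(BJ)/def2-SVP in the gas phase, in electronic energy, between the minima at the two ends of the path.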